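Let us start with what is drawn on the board. We have two sulfines, `C/[C:7](=[S+:5]\[O-:4])C1OCCO1` and `CCC/[C:7](C)=[S+:5]/[O-:4]`, and one alkyne, `[CH:1]#[C:8]C(F)(F)F`. In each sulfine C7 is double-bonded to S5, S5 carries the oxygen O4, and C7 also bears a methyl group. On the alkyne, C1 is the terminal carbon with its hydrogen, and C8 carries the trifluoromethyl group. Two bonds form, C7-C1 and O4-C8, C7-S5 drops to a single bond, and C1-C8 drops to a double bond. What we get is a five-membered ring holding sulfur and oxygen, `C[C@]1(C2OCCO2)C=C(C(F)(F)F)OS1` in one case and `CCC[C@@]1(C)C=C(C(F)(F)F)OS1` in the other.

One thing differs between the two. The second group on C7 is a dioxolanyl ring in one member and a propyl chain in the other. That group stands directly on an atom that gains a bond. In the dioxolanyl group the atom on C7 is a carbon bearing two ring oxygens; in the propyl chain it is a plain methylene.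

What would one expect from the structures alone? The forecaster reasoned that the trifluoromethyl group would make the alkyne electron-poor, with the sulfine as the electron-rich partner. It reasoned that anything enriching C7 should lower the barrier, and that anything draining C7 should raise it. A propyl chain should enrich C7 as a simple alkyl donor. The two oxygens of the dioxolanyl group should pull electron density away from C7. The forecaster also expected the branched group on C7 to add a penalty on the approach of the alkyne. It concluded that the propyl member should have the lower barrier, and it guessed a figure for the gap.

The level is ωB97M-V/def2-TZVP//B3LYP-D3(BJ)/def2-SVP in the gas phase and the energies are given in electronic energy, unless something else is named; a barrier is counted from the separated molecules. Now the order of the two members. The blind forecast that the propyl member would have the lower barrier does not hold: the barrier in electronic energy above the separated molecules at ωB97M-V/def2-TZVP//B3LYP-D3(BJ)/def2-SVP in the gas phase for the propyl member, 22.1 kcal/mol, is higher than that for the 1,3-dioxolan-2-yl member, 20.6 kcal/mol. As for the size of the gap, the blind forecast of 1.5 kcal/mol for the gap by which the propyl member would lie below the other, both barriers taken in electronic energy above the separated molecules at ωB97M-V/def2-TZVP//B3LYP-D3(BJ)/def2-SVP in the gas phase, came out 3.0 kcal/mol too large. Setting the pair side by side, the calculation says that the barrier in electronic energy above the separated molecules at ωB97M-V/def2-TZVP//B3LYP-D3(BJ)/def2-SVP in the gas phase of the propyl member lies 1.5 kcal/mol above that of the 1,3-dioxolan-2-yl member.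

Now we look at each saddle point, one bond at a time. The changed group stands on C7. The bond to ask about is C7-C1. C7-C1 at the transition state of the propyl member, 2.26 Å, is longer than that bond at the transition state of the 1,3-dioxolan-2-yl member, 2.21 Å. The other new bond is O4-C8, which closes the ring at the oxygen. The optimised structures have C7-C1 at 2.21 Å and O4-C8 at 2.12 Å at the transition state of the 1,3-dioxolan-2-yl member, beside C7-C1 at 2.26 Å and O4-C8 at 2.11 Å at the transition state of the propyl member.

By bond order is meant the Wiberg bond order in the IAO basis, at B3LYP-D3(BJ)/def2-SVP. Turning to progress along the step, the two members are about the same in the O4-C8 distance, the mean share of their change in bond order that the two forming bonds have made and the synchronicity, all at the transition state. For the position on the path, the transition state is early in both members.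

At the end of the step stands the ring product. The reaction energy in electronic energy between the separate, relaxed molecules of the two sides at ωB97M-V/def2-TZVP//B3LYP-D3(BJ)/def2-SVP in the gas phase for the 1,3-dioxolan-2-yl member, -56.9 kcal/mol, is lower than that for the propyl member, -52.7 kcal/mol. One pair of barriers remains on the board. The barrier in electronic energy above the separated molecules at B3LYP-D3(BJ)/def2-SVP in the gas phase for the 1,3-dioxolan-2-yl member, 10.7 kcal/mol, is lower than that for the propyl member, 12.6 kcal/mol.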